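Before any number is quoted, what do the drawn structures show? The diene `C[C:3]1=[CH:7]C[CH:1]=[CH:6]1` is a five-membered ring that holds two double bonds, C7-C3 and C6-C1, joined through C3-C6. A methyl group sits on C3. C7 and C1, the two ends of this chain, each carry one hydrogen and are both tied to the ring's one methylene group. The partner `[CH2:9]=[CH2:5]` has nothing but hydrogens on C9 and C5. In the product `C[C:3]1=[CH:6][C@H:1]2[CH2:5][CH2:9][C@@H:7]1C2` two new bonds are drawn. C7-C9 forms, and C1-C5 forms. C7-C3 drops to a single bond, C6-C1 drops to a single bond, C9-C5 drops to a single bond, and C3-C6 rises to a double bond. The reacting atoms form a ring of six at the transition state.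

How high is the barrier of this step? A sceptic asks back: which energy, at which level, and counted from where? The convention has to come before any value: barriers are counted from the separated molecules; unless something else is named they are given in electronic energy, in the gas phase, at ωB97M-V/def2-TZVP//B3LYP-D3(BJ)/def2-SVP. On these terms the calculation finds an 18.8 kcal/mol barrier in electronic energy above the separated molecules at ωB97M-V/def2-TZVP//B3LYP-D3(BJ)/def2-SVP in the gas phase.

Is that the one starting point to count from? With its other starting point, the same saddle point has a 21.5 kcal/mol barrier in electronic energy above the complex of the two partners at ωB97M-V/def2-TZVP//B3LYP-D3(BJ)/def2-SVP in the gas phase.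

What does the choice of level do to the value when the geometries stay untouched? Side by side, with the saddle point and the minima on both sides kept as optimised at B3LYP-D3(BJ)/def2-SVP, the barrier in electronic energy above the separated molecules in the gas phase comes to 13.7 kcal/mol at B3LYP-D3(BJ)/def2-SVP, 13.1 kcal/mol at B3LYP-D3(BJ)/6-31G(d), 17.1 kcal/mol at B3LYP-D3(BJ)/def2-TZVP, 11.1 kcal/mol at PBE0-D3(BJ)/def2-SVP and 18.8 kcal/mol at ωB97M-V/def2-TZVP. Each of the others can then be held against the geometry's own level. For the other basis of like size, set against B3LYP-D3(BJ)/def2-SVP, B3LYP-D3(BJ)/6-31G(d)//B3LYP-D3(BJ)/def2-SVP moves the barrier, counted from the separated molecules, by 0.6 kcal/mol, which counts as about the same, both in electronic energy in the gas phase. For the triple-zeta basis, set against B3LYP-D3(BJ)/def2-SVP, B3LYP-D3(BJ)/def2-TZVP//B3LYP-D3(BJ)/def2-SVP raises the barrier, counted from the separated molecules, by 3.4 kcal/mol, both in electronic energy in the gas phase. For the other functional, set against B3LYP-D3(BJ)/def2-SVP, PBE0-D3(BJ)/def2-SVP//B3LYP-D3(BJ)/def2-SVP lowers the barrier, counted from the separated molecules, by 2.6 kcal/mol, both in electronic energy in the gas phase.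

How far apart do the two zeros lie at the geometry's own level? There, counted from the complex of the two partners the barrier in electronic energy at B3LYP-D3(BJ)/def2-SVP in the gas phase is 3.6 kcal/mol higher than counted from the separated molecules. One caution: in a basis of this size each partner borrows the other's basis functions once the two are close, which lowers the complex and the transition state by a few kcal/mol against the separated molecules (basis-set superposition).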